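In the reaction `CC1(C(F)F)C[C:5](=[O+:8][O-:9])C1>>CC1(C(F)F)C[C:5]2(C1)[O:8][O:9]2`, the reacting carbon C5 is a member of a cyclobutane ring, with a ring methylene group on each side of it. The step drawn here, read from left to right, is a closure of a carbonyl oxide to a dioxirane. The fourth ring atom, two bonds from C5, is a quaternary carbon that bears a methyl group and a difluoromethyl group. In the reactant, C5 carries no hydrogen: it bears the two methylene carbons and a double bond to O8. O8 has the formal positive charge and is joined to O9, the terminal oxygen, which has the formal negative charge. One new bond forms, C5-O9, between the carbon and the terminal oxygen. C5-O8 drops to a single bond, and both formal charges are gone. The product has a new three-membered ring of C5, O8 and O9, and C5 is now a spiro carbon that bears two oxygens and two methylene carbons. The geometries come from B3LYP-D3(BJ)/def2-SVP; the barriers, electronic energies in the gas phase, count from the reactant at its lowest located minimum. This step's barrier is 20.2 kcal/mol at M06-2X/def2-TZVP and 17.6 kcal/mol at ωB97M-V/def2-TZVP: it moves by -2.6 kcal/mol. Eight of ten of the 32 steps of its class computed alike show a move between -2.8 kcal/mol and -2.3 kcal/mol, with a median of -2.5 kcal/mol: this step lies inside that span. What carries over to a next step computed alike is the barrier at M06-2X/def2-TZVP plus the class's median, with an allowance of 0.3 kcal/mol, as an estimate of the barrier at ωB97M-V/def2-TZVP: in the class itself that held for eight of ten or more of the steps. With nothing added this step's barriers at M06-2X/def2-TZVP and at ωB97M-V/def2-TZVP lie 2.6 kcal/mol apart; the sum with the median is 17.7 kcal/mol, 0.1 kcal/mol the distance left: within the allowance. This step is not among the 32 steps counted.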